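Take this step: `O=[S@@:9]1[O:3][CH2:2][CH:7]=[CH:6][C@H:8]1c1ccco1>>O=[S:9]=[O:3].c1coc(/[CH:8]=[CH:6]\[CH:7]=[CH2:2])c1`. Start with the bonds. C8-S9 has to break, and C2-O3 has to break. What else changes in the drawing? C6-C7 drops to a single bond, C8-C6 rises to a double bond, C7-C2 rises to a double bond, and O3-S9 rises to a double bond. Now look at the ring as drawn: it has six atoms, namely S9, O3, C2, C7, C6 and C8. C8 carries the furan ring, and S9 carries a second oxygen that stays on it. So the sulfur leaves with both oxygens, and the chain C8, C6, C7, C2 remains as the diene `C=C/C=C\c1ccco1`.

The step drawn here, read from left to right, is a retro-hetero-Diels-Alder loss of sulfur dioxide from a sultine to a diene.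

How high is the barrier of this step? And when you say "the barrier", which number do you mean? Which kind of energy, and which method?

Fix the convention before any energy appears: what follows is electronic energy at ωB97M-V/def2-TZVP on geometries from B3LYP-D3(BJ)/def2-SVP in the gas phase wherever nothing else is named, with each barrier counted from the reactant at its lowest located minimum. This step's numbers are for its endo transition state. For this saddle point the calculation gives a barrier of 27.9 kcal/mol in electronic energy above the reactant at its lowest located minimum at ωB97M-V/def2-TZVP//B3LYP-D3(BJ)/def2-SVP in the gas phase.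

Is that the barrier? It is one barrier, so let us go through the kinds of energy, starting from this bare electronic one. Zero-point energy is the vibrational energy that a molecule retains even in its lowest vibrational state. With that term included, you have a barrier of 26.2 kcal/mol in electronic energy with zero-point energy above the reactant at its lowest located minimum at ωB97M-V/def2-TZVP//B3LYP-D3(BJ)/def2-SVP in the gas phase. Move on to enthalpy, and you find a barrier of 26.3 kcal/mol in enthalpy above the reactant at its lowest located minimum at ωB97M-V/def2-TZVP//B3LYP-D3(BJ)/def2-SVP in the gas phase. Free energy brings you to a barrier of 26.4 kcal/mol in free energy (harmonic, 1 atm) above the reactant at its lowest located minimum at ωB97M-V/def2-TZVP//B3LYP-D3(BJ)/def2-SVP in the gas phase. What about the low modes? Their treatment gives you a barrier of 26.1 kcal/mol in free energy (low modes after Grimme, 1 atm) above the reactant at its lowest located minimum at ωB97M-V/def2-TZVP//B3LYP-D3(BJ)/def2-SVP in the gas phase. And the standard state? Switch it, and the harmonic treatment gives a barrier of 26.4 kcal/mol in free energy (harmonic, 1 M) above the reactant at its lowest located minimum at ωB97M-V/def2-TZVP//B3LYP-D3(BJ)/def2-SVP in the gas phase. The same switch with the low modes gives a barrier of 26.1 kcal/mol in free energy (low modes after Grimme, 1 M) above the reactant at its lowest located minimum at ωB97M-V/def2-TZVP//B3LYP-D3(BJ)/def2-SVP in the gas phase.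

Now return to the bare electronic energy and vary the method. Keeping the structures of the saddle point and of the minima on both sides as B3LYP-D3(BJ)/def2-SVP gave them, the barrier in electronic energy above the reactant at its lowest located minimum in the gas phase is 21.1 kcal/mol at B3LYP-D3(BJ)/def2-SVP, 17.1 kcal/mol at B3LYP-D3(BJ)/def2-TZVP, 26.9 kcal/mol at PBE0-D3(BJ)/def2-SVP, 27.9 kcal/mol at ωB97X-D/6-311+G(d,p) and 27.9 kcal/mol at ωB97M-V/def2-TZVP. How far does each method sit from the one that made the geometries? Taking them one at a time, set against B3LYP-D3(BJ)/def2-SVP, B3LYP-D3(BJ)/def2-TZVP//B3LYP-D3(BJ)/def2-SVP lowers the barrier, counted from the reactant at its lowest located minimum, by 4.0 kcal/mol, both in electronic energy in the gas phase. Next, set against B3LYP-D3(BJ)/def2-SVP, PBE0-D3(BJ)/def2-SVP//B3LYP-D3(BJ)/def2-SVP raises the barrier, counted from the reactant at its lowest located minimum, by 5.8 kcal/mol, both in electronic energy in the gas phase. Finally, set against B3LYP-D3(BJ)/def2-SVP, ωB97X-D/6-311+G(d,p)//B3LYP-D3(BJ)/def2-SVP raises the barrier, counted from the reactant at its lowest located minimum, by 6.8 kcal/mol, both in electronic energy in the gas phase.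

Where does the step lead? It shows a reaction energy in electronic energy between the minima at the two ends of the path at B3LYP-D3(BJ)/def2-SVP in the gas phase that comes to 6.4 kcal/mol. It shows a reaction energy in electronic energy between the minima at the two ends of the path at ωB97M-V/def2-TZVP//B3LYP-D3(BJ)/def2-SVP in the gas phase that comes to 6.2 kcal/mol.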